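What bonds change in the step `N[C:8](N)=[N:5]O.C[C:7](N)=[O:2]>>C[C@:7]1(N)[O:2][C:8](N)(N)[N:5]1O`, and what barrier does it have? In this step, as in every member of its class, a carbon-nitrogen bond forms, a carbon-oxygen bond forms, a carbon-nitrogen double bond becomes a single bond and a carbon-oxygen double bond becomes a single bond; the members are steps that start from two molecules, all from a public data set and recomputed here. The sorting looks at the changing bonds and at which of them share an atom, at nothing beyond in the molecules; the members hold up to 9 non-hydrogen atoms. Two amino groups sit on C8, which is joined by a double bond to N5, and N5 bears a hydroxyl group; this molecule, `N[C:8](N)=[N:5]O`, is hydroxyguanidine. A methyl group and an amino group sit on C7, which is joined by a double bond to O2; this molecule, `C[C:7](N)=[O:2]`, is acetamide. The step joins the two molecules at both ends of these double bonds: C7-N5 forms, O2-C8 forms, C7-O2 drops to a single bond and C8-N5 drops to a single bond. At the transition state C7, O2, C8 and N5 form a ring of four atoms. The product, `C[C@:7]1(N)[O:2][C:8](N)(N)[N:5]1O`, holds a new four-membered ring, in which O2 and N5 are each bonded to both C7 and C8. C7 now bears a methyl group and an amino group beside its two ring bonds and is a stereocentre as drawn, C8 bears two amino groups beside its two ring bonds, and N5 bears the hydroxyl group as its third bond. Gas phase, electronic energies, barriers from the separated molecules; the geometries come from B3LYP-D3(BJ)/def2-SVP. -6.4 kcal/mol: by so much this step's barrier moves from B3LYP/def2-SVP, 45.0 kcal/mol, to B3LYP-D3(BJ)/def2-SVP, 38.6 kcal/mol. In its class, 88 steps computed alike, the same change comes to -4.7 kcal/mol in the median and to between -5.9 kcal/mol and -3.9 kcal/mol in eight of ten: this step lies under the lower end of that span. For a next step computed alike expect the barrier at B3LYP-D3(BJ)/def2-SVP within 1.2 kcal/mol of its barrier at B3LYP/def2-SVP plus the class's median: it held in eight of ten or more of these steps. Left as it stands, this step's 45.0 kcal/mol at B3LYP/def2-SVP lies 6.4 kcal/mol from its barrier at B3LYP-D3(BJ)/def2-SVP; adding the median gives 40.3 kcal/mol and leaves 1.7 kcal/mol: outside the allowance. This step belongs to the 88 steps counted.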